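What is actually on the page? The step as drawn is `C[Si](C)(C)O[C:9](=[CH2:4])[O:3][CH2:6]/[CH:2]=[CH:5]/Br>>C[Si](C)(C)O[C:9]([CH2:4][C@@H:5](Br)[CH:2]=[CH2:6])=[O:3]`. C9 carries an oxygen bearing a trimethylsilyl group, and it also carries O3 and the methylene end C4. O3 leads on to the methylene C6, C6 is bonded to C2, and the bromine sits on C5, at the far end of the C2-C5 double bond. That bromine stays on C5 in the product, where C5 has gained a bond to C4.

Which bonds have to change? C4-C5 forms and O3-C6 breaks. C9-O3 rises to a double bond and C6-C2 rises to a double bond, while C4-C9 drops to a single bond and C2-C5 drops to a single bond.

As drawn, from left to right, this step is a Claisen-type [3,3]-sigmatropic rearrangement of an allyl vinyl or allyl aryl ether, sulfide or amine.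

What was the saddle point found with? The saddle point and the minima on both sides were optimised at B3LYP-D3(BJ)/def2-SVP in gas phase, and every other level here is a single point on those geometries. At the saddle point the reacting atoms form a ring of six atoms, in a chair.

A sceptic now has two questions. How much does the barrier of this one saddle point depend on the level, and what does each level make of it? A convention comes before any energy: what follows is electronic energy at B3LYP-D3(BJ)/def2-SVP in the gas phase, with each barrier counted from the reactant at its lowest located minimum, wherever nothing else is named.

Take the levels with the same basis set, one functional after another. To begin, in electronic energy in the gas phase, the change from B3LYP-D3(BJ)/def2-SVP to B3LYP/def2-SVP//B3LYP-D3(BJ)/def2-SVP raises the barrier, counted from the reactant at its lowest located minimum, by 3.1 kcal/mol. Next, in electronic energy in the gas phase, the change from B3LYP-D3(BJ)/def2-SVP to ωB97X-D/def2-SVP//B3LYP-D3(BJ)/def2-SVP raises the barrier, counted from the reactant at its lowest located minimum, by 6.7 kcal/mol.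

What happens when the basis set changes along with the functional? Here, in electronic energy in the gas phase, the change from B3LYP-D3(BJ)/def2-SVP to M06-2X/def2-TZVP//B3LYP-D3(BJ)/def2-SVP raises the barrier, counted from the reactant at its lowest located minimum, by 5.5 kcal/mol.

Those are differences, so what are the barriers themselves? The level of the geometry gives a barrier of 21.2 kcal/mol at B3LYP-D3(BJ)/def2-SVP in the gas phase, in electronic energy, above the reactant at its lowest located minimum. Next stands a barrier of 24.3 kcal/mol at B3LYP/def2-SVP//B3LYP-D3(BJ)/def2-SVP in the gas phase, in electronic energy, above the reactant at its lowest located minimum. Then comes a barrier of 27.9 kcal/mol at ωB97X-D/def2-SVP//B3LYP-D3(BJ)/def2-SVP in the gas phase, in electronic energy, above the reactant at its lowest located minimum. The last of the series is a barrier of 26.7 kcal/mol at M06-2X/def2-TZVP//B3LYP-D3(BJ)/def2-SVP in the gas phase, in electronic energy, above the reactant at its lowest located minimum.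

And what separates the two ends of the step? The calculation places the product at a -35.1 kcal/mol reaction energy at B3LYP-D3(BJ)/def2-SVP in the gas phase, in electronic energy, between the reactant and the product, each at its lowest located minimum. Beside it stands a -33.5 kcal/mol reaction energy at B3LYP/def2-SVP//B3LYP-D3(BJ)/def2-SVP in the gas phase, in electronic energy, between the reactant and the product, each at its lowest located minimum. Next comes a -35.9 kcal/mol reaction energy at ωB97X-D/def2-SVP//B3LYP-D3(BJ)/def2-SVP in the gas phase, in electronic energy, between the reactant and the product, each at its lowest located minimum. The series closes with a -32.6 kcal/mol reaction energy at M06-2X/def2-TZVP//B3LYP-D3(BJ)/def2-SVP in the gas phase, in electronic energy, between the reactant and the product, each at its lowest located minimum.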